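`FC(F)(F)[C:3]#[N+:7][S-:4].C[CH:5]=[O:9]`

Note to self, bonds first: to make, C3-C5 and S4-O9, read off `FC(F)(F)[C:3]#[N+:7][S-:4].C[CH:5]=[O:9]>>C[C@@H:5]1[C:3](C(F)(F)F)=[N:7][S:4][O:9]1`; nothing breaks outright, while C3-N7 drops to a double bond and C5-O9 drops to a single bond. The step drawn here, read from left to right, is a 1,3-dipolar cycloaddition of a nitrile sulfide to a carbonyl group. This way round is one of two ways in which these two partners could add; calculation alone does not settle which way such partners take in an experiment.

Now what sits where. The nitrile sulfide `FC(F)(F)[C:3]#[N+:7][S-:4]` is a chain of three atoms: C3 is triple-bonded to N7, and N7, with the formal positive charge, is singly bonded to S4, with the formal negative charge. C3 also bears the trifluoromethyl group. S4 has one neighbour here, N7. The other molecule is acetaldehyde, `C[CH:5]=[O:9]`: C5 is double-bonded to O9 and bears a methyl group and a hydrogen, and O9 has one neighbour, C5.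

What is new in the product `C[C@@H:5]1[C:3](C(F)(F)F)=[N:7][S:4][O:9]1` is a ring of five atoms, running C3, N7, S4, O9, C5, with formal charges on none of them. C5 is now a stereocentre, drawn as one enantiomer, and C3 keeps its trifluoromethyl group as a ring substituent.

Measured from the separated molecules, the two barriers share one level, B3LYP-D3(BJ)/def2-SVP, which also gave geometries and harmonic frequencies; each gas counts as ideal, 1 atm, 298.15 K; in this class two molecules meet at the saddle point. From electronic to Gibbs free energy a barrier adds three changes: zero-point energy, thermal enthalpy, and entropy times minus the temperature. On this step a correction of +13.9 kcal/mol links the electronic barrier, 9.8 kcal/mol, to the barrier in free energy, 23.7 kcal/mol. By itself the entropy term is +13.4 kcal/mol: two molecules that moved freely are one unit at the saddle point, and that motion is now vibration. With 52 of the class's steps counted the median correction is +13.8 kcal/mol; four in five range from +12.3 kcal/mol to +15.1 kcal/mol; the step told here lies inside that range. To estimate a further step of this class, add 13.8 kcal/mol to its electronic barrier and expect to be within 1.5 kcal/mol, as for at least four in five counted steps. Applied here the rule yields 23.6 kcal/mol, the calculation 23.7 kcal/mol; that leaves 0.1 kcal/mol, which is inside the margin.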